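What the forecaster could see was a pair of drawn structures, the list of bonds that change, and the method to be used; what it could not see was any energy, length or bond order from the calculation. The reactant is `[H]/N=C(\C)C(=O)NO`, the product `CC(=C=O)NNO`, and the labelled reaction reads `[H]/[N:1]=[C:5](\C)[C:6](=[O:9])[NH:2]O>>C[C:5]([NH:1][NH:2]O)=[C:6]=[O:9]`. In the reactant, C5 carries a methyl group, the imine nitrogen N1 and the carbonyl carbon C6. C6 in turn bears O9 and the nitrogen N2, which carries a hydroxyl group. On the way to the product N2-C6 breaks and N2-N1 forms. The drawn C5-N1 double bond drops to a single bond, and C6-C5 rises to a double bond, which leaves C6 doubly bonded to both C5 and O9. N1 and C6 are both attached to C5, so the reacting atoms N1, C5, C6 and N2 form a ring of four atoms at the transition state.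

From this picture the forecaster reasoned that N2 would have to bridge the two ends of the three-atom chain across that small ring. It reasoned that orbital overlap in such an arrangement would be poor. The forecaster argued that nothing in the molecule would help: the stabilisation of the amide unit would be destroyed, the cumulated product was thought to be energetically poor, and the new nitrogen-nitrogen single bond was thought to be weak. The forecaster thought that the hydroxyl group on N2 would reduce its nucleophilicity and make the approach to N1 less favourable. It therefore expected a barrier above what pericyclic reactions usually show. The forecaster concluded that a climb toward so poor a product should place the transition state late. It expected the departing bond from N2 to the carbonyl carbon to be stretched substantially, and it expected the new bond to the imine nitrogen to be fairly short already.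

The review of the calculated path can begin with geometry. The path runs in one stage. The breaking bond starts with N2-C6 measuring 1.34 Å at the reactant end of the path. At the saddle point the optimised structure has N2-C6 measuring 1.58 Å at the transition state. The forecast of 1.95 Å for N2-C6 is 0.37 Å longer than the calculated value. The new bond is found with N2-N1 measuring 1.78 Å, on its way to N2-N1 measuring 1.39 Å at the product end of the path. For this distance, the blind forecast of 1.85 Å for N2-N1 at the transition state is 0.07 Å longer than the calculated value and counts as a hit.

The energy needs a convention: unless something else is named, an energy here is an electronic energy at M06-2X/def2-TZVP on geometries from B3LYP-D3(BJ)/def2-SVP in the gas phase, and a barrier is counted from the minimum at the reactant end of the path. The calculation gives a barrier of 89.5 kcal/mol in electronic energy above the minimum at the reactant end of the path at M06-2X/def2-TZVP//B3LYP-D3(BJ)/def2-SVP in the gas phase. The blind forecast of 52.0 kcal/mol for the barrier in electronic energy above the minimum at the reactant end of the path at M06-2X/def2-TZVP//B3LYP-D3(BJ)/def2-SVP in the gas phase lies 37.5 kcal/mol under the calculated value. The two ends of the path are separated by a reaction energy of 52.6 kcal/mol in electronic energy between the minima at the two ends of the path at M06-2X/def2-TZVP//B3LYP-D3(BJ)/def2-SVP in the gas phase.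

The remaining question is where along the change in bonding the saddle point stands. For what comes next, bond orders are Wiberg bond orders in the IAO basis and charges are IAO charges, at B3LYP-D3(BJ)/def2-SVP. The migrating nitrogen is tied to its two partners by a bond order of 0.67 for N2-N1 at the transition state and a bond order of 0.76 for N2-C6. Along the chain the analysis assigns a bond order of 1.36 for C6-C5, a bond order of 1.66 for C6-O9 and a bond order of 1.19 for C5-N1. Expressed as progress, N2-N1 has covered 62% of the way to its product bond order, and N2-C6 has covered 41% of the way to its product bond order. On average the two forming and breaking bonds stand at 52% of their change in bond order. The same analysis yields a synchronicity of 0.79 at the transition state. The charges go from -0.11 e on N2 at the reactant end of the path to 0.03 e on N2 at the transition state. The imine nitrogen carries -0.43 e on N1 at the reactant end of the path and -0.31 e on N1 at the transition state. As to the position of the saddle point, the blind forecast that the transition state would be late does not hold: the transition state is central.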